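In `C[N+:8](=[CH2:5])[CH-:9][C:2](Cl)=[C:10](C)[CH3:3]` the cationic nitrogen N8 bears a methyl group, a double bond to the methylene carbon C5 and a single bond to C9, the carbon with the formal negative charge and one hydrogen. C9 is joined to C2, which bears chlorine and a double bond to C10; C10 bears two methyl groups, and C3, one of these, holds H3. The product side is `C[N:8]([CH3:5])/[CH:9]=[C:2](/Cl)[C:10](C)=[CH2:3]`. As drawn, from left to right, this step is a [1,6] shift of hydrogen from a methyl group, cis to the dipole on the far carbon of the vinyl group, to the methylene end of a vinyl azomethine ylide, giving an N-methyl-1-aminodiene. H3 passes from C3 to C5: the H3-C3 bond breaks and the H3-C5 bond forms. N8-C5 drops to a single bond, and C5 is then a second methyl group on N8. Both formal charges are gone on the product side, from N8 and from C9. C2-C9 rises to a double bond, C10-C2 drops to a single bond, and C3-C10 rises to a double bond. C3 is a methylene carbon in the product. Both levels are run on one set of geometries, from B3LYP-D3(BJ)/def2-SVP; all energies are electronic energies in the gas phase; a reaction energy is the difference between the reactant and the product, each at its lowest located minimum. This step's reaction energy reads -19.8 kcal/mol at B3LYP-D3(BJ)/def2-SVP and -23.8 kcal/mol at ωB97M-V/def2-TZVP; the shift is -4.0 kcal/mol. Within the class, over 127 counted steps, the same change of level shifts the reaction energy by -4.5 kcal/mol in the median, by -5.7 kcal/mol to -3.3 kcal/mol in eight of ten; this step is among those counted and lies inside that span. On a further step of the class, take 4.5 kcal/mol off its reaction energy at B3LYP-D3(BJ)/def2-SVP to estimate the one at ωB97M-V/def2-TZVP, give or take 1.2 kcal/mol (how far that span reaches from its median); such a margin covers the move from one level to the other and says nothing of the error left at the second. For this step the rule yields -19.8 kcal/mol less 4.5 kcal/mol, that is -24.3 kcal/mol; at ωB97M-V/def2-TZVP the calculation gives -23.8 kcal/mol; the two values lie 0.5 kcal/mol apart, inside the margin; if the 4.5 kcal/mol is left out, the gap comes to 4.0 kcal/mol.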